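Look at `C[C:5]1([CH3:1])ON[C:8](=O)[NH:2]1` and its product `[H]/[N:2]=[C:5](\C)ON[C:8](=O)[CH3:1]` the way the forecaster did, with nothing but the drawings. The forecaster thought at once of a migrating methyl group. C1 sits on the quaternary carbon C5 of a five-membered ring. C5 is joined to N2, and N2 is joined to the carbonyl carbon C8. The drawn change is plain to read: C5-C1 breaks, C1-C8 forms, N2-C8 breaks, and the ring opens.

What did the forecaster make of that? The forecaster reasoned that a saturated methyl carbon would have to bridge two centres with poor overlap. It reasoned that this bridging would be tied to the cleavage of a delocalised carbon-nitrogen bond reluctant to break. The push from the nitrogen lone pair was expected to help only a little. The forecaster concluded that the barrier should be high. The forecaster argued that the product would give up the conjugation of the urea unit, and that opening the ring would return little. It inferred that the step should cost some energy, and that the transition state should therefore be late. The forecaster pictured the methyl group already closer to C8 than a midpoint would suggest, and it pictured N2-C8 lengthened a good deal but not yet severed.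

Now to the calculation, beginning with geometry. The reacting atoms C1, C5, N2 and C8 form a ring of four atoms at the saddle point, and the path runs in one stage. Where is the methyl carbon? The optimised structure has C1-C8 at 2.15 Å at the transition state, against C1-C8 at 1.51 Å at the product end of the path. On that distance, the blind forecast of 2.10 Å for C1-C8 at the transition state is 0.05 Å shorter than the calculated value and counts as a hit. The bond that the methyl group leaves starts with C5-C1 at 1.53 Å at the reactant end of the path and stands with C5-C1 at 2.42 Å at the transition state. And the ring bond to nitrogen? It begins with N2-C8 at 1.38 Å at the reactant end of the path, and the saddle point shows N2-C8 at 1.52 Å at the transition state. The forecast of 1.75 Å for N2-C8 is 0.23 Å longer than the calculated value.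

How far has each bond come? A word on the measure: the bond orders are of Wiberg's kind, in the IAO basis and the charges are IAO charges, at B3LYP-D3(BJ)/def2-SVP. By that measure C5-C1 has made 77% of its change in bond order at the transition state, while C1-C8 has made 39% of its change in bond order. For the third bond, N2-C8 has made 29% of its change in bond order, and along the path N2-C8 lags behind C5-C1. Over the set, the three forming and breaking bonds have made 48% of their change in bond order on average at the transition state. As to where the saddle point lies, the blind forecast that the transition state would be late does not hold: this is a central transition state.

You may also ask what moves at the top. The structure has a single imaginary frequency of 735i cm-1, and C1-C8 makes up 61% of the stretching of the three forming and breaking bonds in the imaginary mode.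

That leaves the energies, and you need the convention for them: the level is ωB97M-V/def2-TZVP//B3LYP-D3(BJ)/def2-SVP in the gas phase and the energies are given in electronic energy, unless something else is named; a barrier is counted from the minimum at the reactant end of the path. The two ends of the path are separated by a 9.6 kcal/mol reaction energy in electronic energy between the minima at the two ends of the path at ωB97M-V/def2-TZVP//B3LYP-D3(BJ)/def2-SVP in the gas phase. How high is the climb? The calculation gives a barrier in electronic energy above the minimum at the reactant end of the path at ωB97M-V/def2-TZVP//B3LYP-D3(BJ)/def2-SVP in the gas phase that comes to 89.2 kcal/mol. For this quantity, the blind forecast of 58.0 kcal/mol for the barrier in electronic energy above the minimum at the reactant end of the path at ωB97M-V/def2-TZVP//B3LYP-D3(BJ)/def2-SVP in the gas phase lies 31.2 kcal/mol under the calculated value.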